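In `Fc1ccc([C:6]#[N+:4][O-:9])cc1` the carbon C6 carries the fluorophenyl ring and is triply bonded to N4, and N4 carries O9, the atom with the formal negative charge. In `CS[C:2]#[CH:8]` the terminal carbon C8 bears a hydrogen, C2 bears the methylthio group, and a triple bond joins C2 and C8. The ends C6 and O9 must each find a partner at C2 or C8, and these atoms can be matched in two ways. One way is drawn as `Fc1ccc([C:6]#[N+:4][O-:9])cc1.CS[C:2]#[CH:8]>>CS[c:2]1[o:9][n:4][c:6](-c2ccc(F)cc2)[cH:8]1`: C6-C8 forms, O9-C2 forms, and the sulfur-bearing carbon ends up bonded to oxygen in `CSc1cc(-c2ccc(F)cc2)no1`. This is the substituted carbon at oxygen path. The other way is drawn as `Fc1ccc([C:6]#[N+:4][O-:9])cc1.CS[C:2]#[CH:8]>>CS[c:2]1[c:6](-c2ccc(F)cc2)[n:4][o:9][cH:8]1`: C6-C2 forms, O9-C8 forms, and the sulfur-bearing carbon ends up bonded to C6 in `CS[c:2]1[cH:8][o:9][n:4][c:6]1-c1ccc(F)cc1`. This is the substituted carbon at carbon path. Each product holds a ring of five atoms, and in each ring C2 stays joined to C8 and N4 stays joined to C6 and O9.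

From these structures the forecaster reasoned that the nitrile oxide would be the electron-poor partner, with the fluorophenyl group on C6 depleting it further. It reasoned that the sulfur lone pair would push density onto C8 and leave C2 with less. The filled alkyne orbital would then meet the empty orbital of the dipole, with the largest coefficients expected on C6 and C8. That pairing would be realised in the bond C6-C8, which should send O9 to C2. The forecaster argued that forming C6-C2 would bring the carbon with the fluorophenyl group next to the methylthio substituent, and that bonding the small oxygen to C2 would keep these groups apart. It judged that sulfur would be a weaker donor than oxygen or nitrogen, so the polarisation of the alkyne should be moderate. The forecaster expected that the substituted carbon at oxygen path would have the lower barrier, and it judged that the moderate polarisation would limit the gap between the two paths.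

The setting, unless another is named: electronic energy, ωB97M-V/def2-TZVP//B3LYP-D3(BJ)/def2-SVP, the gas phase, with a barrier measured from the separated molecules. As for the two barriers, the blind forecast that the substituted carbon at oxygen path would have the lower barrier does not hold: the barrier in electronic energy above the separated molecules at ωB97M-V/def2-TZVP//B3LYP-D3(BJ)/def2-SVP in the gas phase on the substituted carbon at oxygen path, 15.2 kcal/mol, is higher than that on the substituted carbon at carbon path, 13.3 kcal/mol. The blind forecast of 2.5 kcal/mol for the gap by which the substituted carbon at oxygen path would lie below the other, both barriers taken in electronic energy above the separated molecules at ωB97M-V/def2-TZVP//B3LYP-D3(BJ)/def2-SVP in the gas phase, came out 4.4 kcal/mol too large.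

The reacting atoms form a ring of five atoms at the transition state of each path. The calculation places C6-C8 at 2.11 Å and O9-C2 at 2.82 Å at the transition state of the substituted carbon at oxygen path. The rival structure has C6-C2 at 2.29 Å and O9-C8 at 2.22 Å at the transition state of the substituted carbon at carbon path. The barrier in electronic energy above the separated molecules at ωB97M-V/def2-TZVP//B3LYP-D3(BJ)/def2-SVP in the gas phase of the substituted carbon at carbon path lies 1.9 kcal/mol below that of the substituted carbon at oxygen path. The substituted carbon at carbon path is favoured over the substituted carbon at oxygen path, of the paths computed.

How far have the forming bonds come at these two structures? Bond orders are Wiberg bond orders in the IAO basis, at B3LYP-D3(BJ)/def2-SVP. Set side by side, the mean share of their change in bond order that the two forming bonds have made at the transition state of the substituted carbon at oxygen path, 18%, and that at the transition state of the substituted carbon at carbon path, 20%, are about the same. The balance between the two forming bonds is the next question, and here the synchronicity at the transition state of the substituted carbon at oxygen path, 0.61, is smaller than that at the transition state of the substituted carbon at carbon path, 1.00. For the bonds of the rival path, at the transition state of the substituted carbon at carbon path, O9-C8 and C6-C2 are about equally far along. The transition state is early in both paths.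

Beyond the saddle points lie the two products, and here the reaction energy in electronic energy between the separate, relaxed molecules of the two sides at ωB97M-V/def2-TZVP//B3LYP-D3(BJ)/def2-SVP in the gas phase on the substituted carbon at carbon path, -83.3 kcal/mol, is higher than that on the substituted carbon at oxygen path, -84.7 kcal/mol. The verdict on the two barriers belongs to the level named beside it: among the levels tried, a minority name the same path. Beside it stands the level of the geometries, where the barrier in electronic energy above the separated molecules at B3LYP-D3(BJ)/def2-SVP in the gas phase on the substituted carbon at oxygen path, 8.6 kcal/mol, and that on the substituted carbon at carbon path, 9.5 kcal/mol, are about the same.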